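On seeing the structures, the forecaster thought of the acetyl dimethylaminopyridinium as a very electrophilic partner. The reaction as drawn is `C=C1C(=O)O[C@H]2[C@@H]3[C@@]([OH:3])(C(=C)CC[C@@H]12)[C@@H]1C[C@@]3(C)O1.CN(C)c1cc[n+:9]([C:7](C)=O)cc1.CC(=O)[O-:2]>>C=C1C(=O)O[C@H]2[C@@H]3[C@@]([O:3][C:7](C)=O)(C(=C)CC[C@@H]12)[C@@H]1C[C@@]3(C)O1.CC(=O)[OH:2].CN(C)c1cc[n:9]cc1`. The change drawn is an acyl transfer from an acyl pyridinium ion to an alcohol, with a carboxylate taking the proton. The substrate holds the hydroxyl group O3-H3, the acetyl dimethylaminopyridinium holds the acetyl carbon C7 on the ring nitrogen N9, and the acetate carries its charge on O2. In the products, O3 bears the acetyl group, O2 bears the former H3, and N9 is the neutral ring nitrogen. Between the two sides, O3-C7 and H3-O2 form, while C7-N9 and O3-H3 break. The forecaster had the drawings, the bonds that change, the method and the questions, and no number.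

The forecaster reasoned that the dimethylamino group would temper the electrophilicity of the cation. It expected the partners in the gas phase to lie as a tight contact ion pair. The forecaster argued that part of this electrostatic attraction would have to be given up at the saddle point. It judged O3 to be a tertiary oxygen flanked by a fused ring, the exocyclic methylene and an oxetane carbon. That surrounding should hinder the approach of O3 to C7. A barrier above that of a simple primary alcohol was therefore expected.

The forecaster pictured acetate in the gas phase as a strong base. It pictured the neutral alcohol as a poor nucleophile until deprotonated. The proton should therefore lie largely on O2 at the saddle point, with H3-O2 close to an ordinary hydroxyl bond. The forecaster reasoned that O3 would then act like an alkoxide. C7 should pyramidalise toward a tetrahedral arrangement. The forecaster thought C7-N9 long and weak in the cation. It expected that bond to stretch clearly past its length in the reactant. The forecaster argued that the neutral pyridine would depart readily once O3 donated.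

Energies and structures were taken from OrbMol v2, which is a neural network potential. The potential was trained to match ωB97M-V with def2-TZVPD. Electronic energies were corrected by a small network taught on similar steps at the potential's target DFT level. Gas-phase electronic energy is meant, counted from the minimum on the reactant side; at the start of the path the molecules lie together as a single complex. The energy balance of the step is a -26.7 kcal/mol reaction energy from one end of the path to the other, where the products stay together as one complex. For the step itself, the calculation arrives at a barrier of 8.9 kcal/mol. The blind guess of 14.0 kcal/mol for the barrier lies 5.1 kcal/mol over the calculated value. The start is one located arrangement of the partners, in one conformer, which need not be the lowest.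

The Wiberg bond orders stem from GFN2-xTB. The hydroxyl group of the substrate shows an O3-H3 separation of 1.00 Å at the path's start, and the saddle point has O3-H3 of length 1.55 Å at the transition state. On the acetate side, the computed structures give an H3-O2 distance of 1.00 Å at the path's product end and H3-O2 measuring 1.03 Å at the saddle. The forecast of 1.08 Å for H3-O2 is 0.05 Å longer than the calculated value. The same geometry carries an O3-H3 bond order of 0.12 beside an H3-O2 bond order of 0.71. Between the alcohol oxygen and the acetyl carbon, the computed saddle point has an O3-C7 length of 1.95 Å in the transition state and an O3-C7 bond order of 0.38, and the ester product has O3-C7 at 1.35 Å at the product end of the path. The bond to the ring nitrogen carries a C7-N9 bond order of 0.79 at the transition state. Its geometry gives C7-N9 at 1.47 Å at the path's start and C7-N9 measuring 1.54 Å in the transition structure. The forecast of 1.85 Å for C7-N9 is 0.31 Å longer than the calculated value. Electronic energies contain no zero-point energy, while a hydrogen moves in this step. Not drawn is a hydrogen bond at the end, from the former H3 to N9. The path ends with the pyridine off the carbon, and a shallow adduct in between cannot be ruled out at the reference level.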